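`CCOc1cccc([C:5]#[N+:7][S-:1])c1.Br[C:8]#[CH:3]`

Two bonds have to be made, C5-C3 and S1-C8, and two bonds lose bond order, C5-N7 and C3-C8, in the reaction `CCOc1cccc([C:5]#[N+:7][S-:1])c1.Br[C:8]#[CH:3]>>CCOc1cccc(-[c:5]2[n:7][s:1][c:8](Br)[cH:3]2)c1`. Every atom of both reactants reappears in the product, and nothing leaves. One reactant, `CCOc1cccc([C:5]#[N+:7][S-:1])c1`, is a nitrile sulfide on a benzene ring that carries an ethoxy group meta to the point of attachment. Its reacting part is the chain of three atoms C5, N7 and S1: C5 is triple-bonded to N7, N7 bears a formal positive charge, and S1, at the other end of the chain, bears a formal negative charge. The other reactant, `[CH:3]#[C:8]Br`, is bromoacetylene: C8 bears the bromine, C3 bears the hydrogen, and C3-C8 is a triple bond. The two ends of the chain are the atoms that take up the two alkyne carbons. Three atoms from one reactant and two from the other make a five-membered ring, the isothiazole of `CCOc1cccc(-[c:5]2[cH:3][c:8](Br)[s:1][n:7]2)c1`. Going round the drawn ring gives C5, N7, S1, C8, C3 and back to C5. The bromine therefore stands on C8, next to sulfur, and the hydrogen on C3, between C8 and C5. C5 keeps the aryl group and N7 and gains C3 as a third neighbour. S1 has N7 as its single neighbour in the reactant and acquires C8 as its second. C8 keeps its bromine and C3 keeps its hydrogen. The product is drawn with no formal charges. The aryl ring and its ethoxy group hold none of the bonds that change. C5-C3 and S1-C8 form in the same step, with one saddle point between the complex of the two partners and the product. What remains is the height of that saddle point.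

Energies are electronic, at B3LYP-D3(BJ)/def2-SVP; the barrier is counted from the complex of the two partners; each number in a solvent rests on single points at the gas-phase geometries and is set against the gas phase; 0.5 kcal/mol or less counts as about the same. In the calculation, this step has a barrier of 16.5 kcal/mol in the gas phase. The conductor-like model raises the barrier by 0.1 kcal/mol in acetonitrile and leaves it unchanged to the tenth of a kcal/mol in toluene: both count as about the same as in the gas phase. SMD lowers the barrier by 0.3 kcal/mol in acetonitrile and lowers it by 0.2 kcal/mol in toluene: both count as about the same as in the gas phase. For each solvent the two continuum models, the conductor-like one and SMD, give barriers within 0.5 kcal/mol of each other. Charges are IAO charges. The labelled atoms are, as drawn, C5, N7 and S1 of the nitrile sulfide chain and C3 and C8 of the alkyne; at them C5-C3 and S1-C8 form, while C5-N7 and C3-C8 lose bond order. The labelled atoms bear about as much charge, whatever its sign, at the transition state as at the reactant end of the path. In every 100 steps computed alike whose labelled atoms bear about as much charge, signs aside, at the transition state, acetonitrile in the conductor-like model lowers the barrier in 46, raises it in 18 and leaves it about the same in 36: this step belongs to the 36 with about the same barrier; in SMD acetonitrile leaves this step's barrier about the same.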